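Which bonds have to be made and broken in `CC(C)(C)[C@@H:8]1[CH2:7][C:3](=O)[CH2:5]1>>CC(C)(C)[CH:8]=[CH2:5].O=[C:3]=[CH2:7]`? As drawn, from left to right, this step is a [2+2] cycloreversion of a cyclobutanone to a ketene and an alkene. Take the reactant, `CC(C)(C)[CH:8]1[CH2:7][C:3](=O)[CH2:5]1`, a four-membered ring of C3, C5, C8 and C7. What sits on each ring atom? C3 carries the ketone oxygen, C5 and C7 are methylene groups, and C8 carries a tert-butyl group and one hydrogen. You break C7-C8 and C5-C3, two ring bonds that share no atom. What happens to the other two ring bonds? C7-C3 rises to a double bond, and C8-C5 rises to a double bond. Two molecules leave: the ketene `[CH2:7]=[C:3]=O`, where C3 is bonded to the oxygen and to C7 alone, and the alkene `[CH2:5]=[CH:8]C(C)(C)C`, where C8 bears the tert-butyl group and C5 is a terminal methylene. On geometries from B3LYP-D3(BJ)/def2-SVP throughout: electronic energies in the gas phase, with barriers from the reactant at its lowest located minimum. Between B3LYP-D3(BJ)/def2-SVP and B3LYP-D3(BJ)/def2-TZVP this step's barrier moves by -4.2 kcal/mol: from 50.4 kcal/mol to 46.2 kcal/mol. The class's own record, 44 steps computed alike: a median move of -3.5 kcal/mol, eight of ten from -4.3 kcal/mol to -3.1 kcal/mol: this step lies inside that span. For a next step computed alike expect the barrier at B3LYP-D3(BJ)/def2-TZVP within 0.8 kcal/mol of its barrier at B3LYP-D3(BJ)/def2-SVP plus the class's median: the sum lay that near in eight of ten or more of the steps counted. With nothing added this step's barriers at B3LYP-D3(BJ)/def2-SVP and at B3LYP-D3(BJ)/def2-TZVP lie 4.2 kcal/mol apart; with the median added the sum reads 46.9 kcal/mol and misses by 0.7 kcal/mol: within the allowance. This step is itself among the 44 steps counted.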